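How much does the barrier of this selenium step differ from one level of theory to the next?

Let us start from the drawing, `C[Se@@:5]([CH2:2][C:6](c1cccc(F)c1)=[CH2:9])=[O:8]>>C[Se:5][O:8][CH2:9][C:6](c1cccc(F)c1)=[CH2:2]`. On the left, Se5 carries a methyl group, the oxygen O8 and the methylene carbon C2. C2 is joined to C6, and C6 bears a fluorophenyl ring and, through a double bond, the terminal methylene carbon C9. On the right, the methyl group is still on selenium, selenium is held to O8, and O8 is bonded to C9, while C2 is now the terminal methylene. So C9-O8 forms and C2-Se5 breaks. C6-C2 rises to a double bond, C9-C6 drops to a single bond, and Se5-O8 drops to a single bond.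

The step drawn here, read from left to right, is a [2,3]-sigmatropic rearrangement of an allylic sulfoxide or selenoxide (the Mislow-Evans type).

The saddle point and the minima on both sides were optimised at B3LYP-D3(BJ)/def2-SVP, in gas phase. At that saddle point the reacting atoms form a ring of five atoms: Se5, C2, C6, C9 and O8. Each of the other four levels is a single point on those same structures. What does each of them do to the barrier? What values result? And what becomes of the reaction energy?

Unless something else is named, an energy here is an electronic energy at B3LYP-D3(BJ)/def2-SVP in the gas phase and a barrier is counted from the reactant at its lowest located minimum.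

Begin with the change of basis set alone: from B3LYP-D3(BJ)/def2-SVP to B3LYP-D3(BJ)/6-31G(d)//B3LYP-D3(BJ)/def2-SVP the barrier, counted from the reactant at its lowest located minimum, moves by 0.1 kcal/mol: the two values count as about the same; both barriers are in electronic energy in the gas phase. Staying on that basis set, from B3LYP-D3(BJ)/def2-SVP to B3LYP/6-31G(d)//B3LYP-D3(BJ)/def2-SVP the barrier, counted from the reactant at its lowest located minimum, rises by 2.0 kcal/mol; both barriers are in electronic energy in the gas phase. With another functional and another basis set, from B3LYP-D3(BJ)/def2-SVP to PBE0-D3(BJ)/def2-TZVP//B3LYP-D3(BJ)/def2-SVP the barrier, counted from the reactant at its lowest located minimum, rises by 5.1 kcal/mol; both barriers are in electronic energy in the gas phase. With yet another functional, back on the geometry's own basis set, from B3LYP-D3(BJ)/def2-SVP to ωB97X-D/def2-SVP//B3LYP-D3(BJ)/def2-SVP the barrier, counted from the reactant at its lowest located minimum, rises by 5.7 kcal/mol; both barriers are in electronic energy in the gas phase.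

Now the barriers themselves, in that same order. The geometry's own level carries an 8.1 kcal/mol barrier at B3LYP-D3(BJ)/def2-SVP in the gas phase, in electronic energy, above the reactant at its lowest located minimum. The first single point returns an 8.0 kcal/mol barrier at B3LYP-D3(BJ)/6-31G(d)//B3LYP-D3(BJ)/def2-SVP in the gas phase, in electronic energy, above the reactant at its lowest located minimum. The second returns a 10.1 kcal/mol barrier at B3LYP/6-31G(d)//B3LYP-D3(BJ)/def2-SVP in the gas phase, in electronic energy, above the reactant at its lowest located minimum. The third brings a 13.2 kcal/mol barrier at PBE0-D3(BJ)/def2-TZVP//B3LYP-D3(BJ)/def2-SVP in the gas phase, in electronic energy, above the reactant at its lowest located minimum. The fourth brings a 13.8 kcal/mol barrier at ωB97X-D/def2-SVP//B3LYP-D3(BJ)/def2-SVP in the gas phase, in electronic energy, above the reactant at its lowest located minimum.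

What of the whole step, from the selenium-oxygen double bond on the left to the chain through O8 on the right? The geometry's own level has a reaction energy of -19.1 kcal/mol at B3LYP-D3(BJ)/def2-SVP in the gas phase, in electronic energy, between the reactant and the product, each at its lowest located minimum. The first single point has a reaction energy of -18.7 kcal/mol at B3LYP-D3(BJ)/6-31G(d)//B3LYP-D3(BJ)/def2-SVP in the gas phase, in electronic energy, between the reactant and the product, each at its lowest located minimum. The second has a reaction energy of -18.4 kcal/mol at B3LYP/6-31G(d)//B3LYP-D3(BJ)/def2-SVP in the gas phase, in electronic energy, between the reactant and the product, each at its lowest located minimum. The third comes to a reaction energy of -11.0 kcal/mol at PBE0-D3(BJ)/def2-TZVP//B3LYP-D3(BJ)/def2-SVP in the gas phase, in electronic energy, between the reactant and the product, each at its lowest located minimum. The fourth comes to a reaction energy of -20.5 kcal/mol at ωB97X-D/def2-SVP//B3LYP-D3(BJ)/def2-SVP in the gas phase, in electronic energy, between the reactant and the product, each at its lowest located minimum.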